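Start with what sits on the reacting atoms. In `CCC/[C:4](C)=[S+:6]/[O-:7]`, C4 bears a propyl and a methyl group and is double-bonded to S6, which carries O7. In `FC(F)(F)C[C:3]#[CH:1]`, C1 is the alkyne end with its hydrogen, and C3 bears the trifluoroethyl group. The whole step is `CCC/[C:4](C)=[S+:6]/[O-:7].FC(F)(F)C[C:3]#[CH:1]>>CCC[C@:4]1(C)[S:6][O:7][CH:1]=[C:3]1CC(F)(F)F`. As drawn, from left to right, this step is a 1,3-dipolar cycloaddition of a sulfine (a thiocarbonyl oxide) to an alkyne.

What has to happen? Two bonds form, C4-C3 and O7-C1. C4-S6 drops to a single bond, C3-C1 drops to a double bond, and the product holds a five-membered ring.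

How high should the climb be? The forecaster reasoned that a sulfine should be a moderately reactive dipole and that an alkyne should be a poor partner. It expected the quaternary centre forming at C4 to raise the barrier slightly. And the energy of the whole step? The forecaster reasoned that trading a weak carbon-sulfur pi bond and an alkyne pi bond for two sigma bonds should release a lot of energy. It expected the weak sulfur-oxygen ring bond and the lost delocalization of the dipole to temper that release.

Now you need a convention: unless something else is named, an energy here is an electronic energy at ωB97M-V/def2-TZVP on geometries from B3LYP-D3(BJ)/def2-SVP in the gas phase, and a barrier is counted from the separated molecules. The climb to the saddle point comes out as a 25.3 kcal/mol barrier in electronic energy above the separated molecules at ωB97M-V/def2-TZVP//B3LYP-D3(BJ)/def2-SVP in the gas phase. As for this climb, the blind forecast of 22.0 kcal/mol for the barrier in electronic energy above the separated molecules at ωB97M-V/def2-TZVP//B3LYP-D3(BJ)/def2-SVP in the gas phase came out 3.3 kcal/mol too low.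

What does the kind of energy do? Include zero-point energy and you have a 26.3 kcal/mol barrier in electronic energy with zero-point energy above the separated molecules at ωB97M-V/def2-TZVP//B3LYP-D3(BJ)/def2-SVP in the gas phase. The enthalpy of activation is the heat content of the saddle point minus that of the separated molecules, with zero-point and thermal vibrational energy included. Here the calculation shows a 25.8 kcal/mol barrier in enthalpy above the separated molecules at ωB97M-V/def2-TZVP//B3LYP-D3(BJ)/def2-SVP in the gas phase. Turn to free energy and you meet a 39.0 kcal/mol barrier in free energy (harmonic, 1 atm) above the separated molecules at ωB97M-V/def2-TZVP//B3LYP-D3(BJ)/def2-SVP in the gas phase. Treat the low modes by another recipe and you have a 40.1 kcal/mol barrier in free energy (low modes after Grimme, 1 atm) above the separated molecules at ωB97M-V/def2-TZVP//B3LYP-D3(BJ)/def2-SVP in the gas phase. Change that standard state and you arrive at a 38.2 kcal/mol barrier in free energy (low modes after Grimme, 1 M) above the separated molecules at ωB97M-V/def2-TZVP//B3LYP-D3(BJ)/def2-SVP in the gas phase. The harmonic route with that same standard state gives a 37.1 kcal/mol barrier in free energy (harmonic, 1 M) above the separated molecules at ωB97M-V/def2-TZVP//B3LYP-D3(BJ)/def2-SVP in the gas phase.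

What about the level of theory? Keeping the structures of the saddle point and of the minima on both sides as B3LYP-D3(BJ)/def2-SVP gave them, the barrier in electronic energy above the separated molecules in the gas phase is 15.5 kcal/mol at B3LYP-D3(BJ)/def2-SVP, 15.2 kcal/mol at PBE0-D3(BJ)/def2-SVP, 20.1 kcal/mol at ωB97X-D/def2-SVP, 28.1 kcal/mol at ωB97X-D/def2-TZVP and 25.3 kcal/mol at ωB97M-V/def2-TZVP. Take the shifts one at a time. In electronic energy in the gas phase, the change from B3LYP-D3(BJ)/def2-SVP to PBE0-D3(BJ)/def2-SVP//B3LYP-D3(BJ)/def2-SVP moves the barrier, counted from the separated molecules, by 0.4 kcal/mol, which counts as about the same. Next, in electronic energy in the gas phase, the change from B3LYP-D3(BJ)/def2-SVP to ωB97X-D/def2-SVP//B3LYP-D3(BJ)/def2-SVP raises the barrier, counted from the separated molecules, by 4.6 kcal/mol. Then, in electronic energy in the gas phase, the change from B3LYP-D3(BJ)/def2-SVP to ωB97X-D/def2-TZVP//B3LYP-D3(BJ)/def2-SVP raises the barrier, counted from the separated molecules, by 12.5 kcal/mol.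

The medium comes last. Going from the gas phase to a conductor-like polarizable continuum model of acetonitrile at B3LYP-D3(BJ)/def2-SVP, in electronic energy, raises the barrier, counted from the separated molecules, by 2.8 kcal/mol. Next, going from the gas phase to the SMD (solvation model based on density) continuum model of acetonitrile at B3LYP-D3(BJ)/def2-SVP, in electronic energy, raises the barrier, counted from the separated molecules, by 2.3 kcal/mol. Then, going from the gas phase to a conductor-like polarizable continuum model of toluene at B3LYP-D3(BJ)/def2-SVP, in electronic energy, raises the barrier, counted from the separated molecules, by 1.6 kcal/mol. Finally, going from the gas phase to the SMD (solvation model based on density) continuum model of toluene at B3LYP-D3(BJ)/def2-SVP, in electronic energy, raises the barrier, counted from the separated molecules, by 1.7 kcal/mol.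

Where does the step lead? The path shows a reaction energy of -54.4 kcal/mol in electronic energy between the minima at the two ends of the path at B3LYP-D3(BJ)/def2-SVP in the gas phase. The path also shows a reaction energy of -44.2 kcal/mol in electronic energy between the minima at the two ends of the path at ωB97M-V/def2-TZVP//B3LYP-D3(BJ)/def2-SVP in the gas phase. The step has a reaction energy of -47.3 kcal/mol in electronic energy between the separate, relaxed molecules of the two sides at ωB97M-V/def2-TZVP//B3LYP-D3(BJ)/def2-SVP in the gas phase. The blind forecast of -38.0 kcal/mol for the reaction energy in electronic energy between the separate, relaxed molecules of the two sides at ωB97M-V/def2-TZVP//B3LYP-D3(BJ)/def2-SVP in the gas phase came out 9.3 kcal/mol too high.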